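Which bonds have to be made and broken in `c1cc(-c2c[c:9]([O:4][CH2:7][CH:11]=[CH2:5])[cH:10][cH:2][cH:1]2)co1>>C1=C(c2ccoc2)[CH:1]=[CH:2][C@@H:10]([CH2:5][CH:11]=[CH2:7])[C:9]1=[O:4]`? Reading the labels across the arrow, C10-C5 forms and O4-C7 breaks. What do those atoms carry? C5 is the terminal carbon of the allyl group, and C7, at its other end, is bonded to O4. C9 is the ring carbon that bears O4, and C10 is its neighbour in the ring. The drawing asks for other changes too: C9-O4 rises to a double bond, C7-C11 rises to a double bond, and C11-C5 drops to a single bond. Inside the six-membered carbon ring, C10-C9 and C10-C2 each drop to a single bond, and C2-C1 rises to a double bond. The furan ring is drawn alike on both sides.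

The step drawn here, read from left to right, is a Claisen-type [3,3]-sigmatropic rearrangement of an allyl vinyl or allyl aryl ether, sulfide or amine.

What has to be known about the path itself? The saddle point and the minima on both sides were optimised at B3LYP-D3(BJ)/def2-SVP, and every other level here is a single point on those geometries. At the saddle point, six of the eight labelled atoms form a ring in the chair shape, and a bond that changes lies outside that ring.

A barrier is always a barrier at some level, so two questions are open. How high is this one, and how far does its number differ from level to level? One convention comes ahead of any figure: unless the sentence names something else, read every energy as electronic energy at B3LYP-D3(BJ)/def2-SVP in the gas phase and every barrier as measured from the reactant at its lowest located minimum.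

Take the differences in turn. From B3LYP-D3(BJ)/def2-SVP to B3LYP/6-31G(d)//B3LYP-D3(BJ)/def2-SVP the barrier, counted from the reactant at its lowest located minimum, rises by 1.4 kcal/mol; both barriers are in electronic energy in the gas phase. What of the remaining level? From B3LYP-D3(BJ)/def2-SVP to PBE0-D3(BJ)/def2-SVP//B3LYP-D3(BJ)/def2-SVP the barrier, counted from the reactant at its lowest located minimum, rises by 3.2 kcal/mol; both barriers are in electronic energy in the gas phase.

A difference still leaves the height unstated, so what are the barriers themselves? The barrier in electronic energy above the reactant at its lowest located minimum in the gas phase, always with the saddle point and the minima on both sides as optimised at B3LYP-D3(BJ)/def2-SVP, comes to 34.0 kcal/mol at B3LYP-D3(BJ)/def2-SVP, 35.4 kcal/mol at B3LYP/6-31G(d) and 37.2 kcal/mol at PBE0-D3(BJ)/def2-SVP.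

The sceptic also wants the energy gap between the two ends of the step, and wants it level by level. The calculation has a reaction energy that comes to 8.5 kcal/mol in electronic energy between the reactant and the product, each at its lowest located minimum at B3LYP-D3(BJ)/def2-SVP in the gas phase. Next comes a reaction energy that comes to 8.2 kcal/mol in electronic energy between the reactant and the product, each at its lowest located minimum at B3LYP/6-31G(d)//B3LYP-D3(BJ)/def2-SVP in the gas phase. The remaining entry is a reaction energy that comes to 8.3 kcal/mol in electronic energy between the reactant and the product, each at its lowest located minimum at PBE0-D3(BJ)/def2-SVP//B3LYP-D3(BJ)/def2-SVP in the gas phase.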